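`[O:2]=[CH2:3].C=N[CH:4]([NH2:8])[CH2:9]C`

The forecaster pictured a concerted group transfer through a ring of six atoms: C3, O2, H8, N8, C4 and C9.

Which atoms are involved, and what happens to them? C4 bears an imine nitrogen, the amino nitrogen N8 and an ethyl group whose methylene carbon is C9. Partner A is `C=N[CH:4]([NH2:8])[CH2:9]C`, which bears C4, H8, N8 and C9, and partner B is `[CH2:3]=[O:2]`, which bears O2 and C3. The ethyl group passes from C4 to C3, and H8 passes from N8 to O2. C3-C9 forms, O2-H8 forms, C9-C4 breaks and H8-N8 breaks. C3-O2 drops to a single bond, and C4-N8 rises to a double bond.

What would such a transfer cost? The forecaster reasoned that a saturated carbon-carbon bond must break in a cyclic array. It reasoned that a carbon must migrate here and that carbon transfers far less readily than hydrogen. The forecaster argued that a carbon cannot bridge two centres with a spherical orbital. It concluded that the step would be thermally demanding and guessed a figure for the barrier on these lines.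

What would the two carbon-carbon bonds look like at the saddle point? Both were expected to be long and weak. The forecaster assumed that the changes at C9 would be roughly symmetric. It guessed similar lengths for C3-C9 and C9-C4.

Where on the path would the saddle point lie? The forecaster reasoned that the new bonds would be strong and that the remaining fragment would gain conjugation. It expected only a moderate exothermicity. Bond making and bond breaking should balance, and the transition state should lie centrally.

How high is the climb in the calculation? Unless something else is named, an energy here is an electronic energy at ωB97M-V/def2-TZVP on geometries from B3LYP-D3(BJ)/def2-SVP in the gas phase, and a barrier is counted from the complex of the two partners. For the climb itself, the barrier in electronic energy above the complex of the two partners in the gas phase, always with the saddle point and the minima on both sides as optimised at B3LYP-D3(BJ)/def2-SVP, comes to 67.0 kcal/mol at B3LYP-D3(BJ)/def2-SVP, 73.4 kcal/mol at M06-2X/def2-TZVP and 75.2 kcal/mol at ωB97M-V/def2-TZVP. The blind forecast of 48.0 kcal/mol for the barrier in electronic energy above the complex of the two partners at ωB97M-V/def2-TZVP//B3LYP-D3(BJ)/def2-SVP in the gas phase was 27.2 kcal/mol too low.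

How is the cost of reaching this point shared between the partners? The electronic distortion energy of partner B at B3LYP-D3(BJ)/def2-SVP in the gas phase, 7.2 kcal/mol, is smaller than that of partner A, 81.1 kcal/mol. The contact between the distorted partners brings an electronic interaction energy of -27.4 kcal/mol between the two distorted partners at the transition state at B3LYP-D3(BJ)/def2-SVP in the gas phase. Which pairing of frontier orbitals lies closer? The gap from the HOMO of partner B to the LUMO of partner A at B3LYP-D3(BJ)/def2-SVP, 7.0 eV, is larger than the gap from the HOMO of partner A to the LUMO of partner B at B3LYP-D3(BJ)/def2-SVP, 5.1 eV.

How long are the two carbon-carbon bonds at the transition state? The new bond comes to a C3-C9 distance of 1.53 Å at the product end of the path. The optimised structure has a C3-C9 distance of 2.24 Å at the transition state. The forecast of 2.15 Å for C3-C9 was 0.09 Å too short, which counts as a hit.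

The bond that breaks starts from a C9-C4 distance of 1.54 Å at the reactant end of the path. The computed saddle point stretches it to a C9-C4 distance of 2.54 Å at the transition state. The forecast of 2.10 Å for C9-C4 was 0.44 Å too short.

And the hydrogen between the two heteroatoms? Its bond to nitrogen begins with an H8-N8 distance of 1.02 Å at the reactant end of the path and stands at an H8-N8 distance of 1.06 Å at the transition state. Its bond to oxygen shows an O2-H8 distance of 1.58 Å and ends with an O2-H8 distance of 0.98 Å at the product end of the path.

Where does charge collect on the way up? The bond orders are of Wiberg's kind, in the IAO basis and the charges are IAO charges, at B3LYP-D3(BJ)/def2-SVP. The migrating carbon carries -0.24 e on C9 at the reactant end of the path and -0.44 e on C9 at the transition state. The carbonyl oxygen of partner B holds -0.36 e on O2 at the reactant end of the path and -0.50 e on O2 at the transition state.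

Where, finally, does the saddle point lie on the path? The bond order of C3-C9 at the transition state, 0.41, is larger than that of O2-H8, 0.15, and the bond order of H8-N8 at the transition state, 0.74, is larger than that of C9-C4, 0.27. C9-C4 has covered 72% of the way to its product bond order at the transition state, while C3-C9 has covered 41% of the way to its product bond order. The changes at C9 are thus less symmetric than the forecaster assumed, with bond breaking ahead of bond making. H8-N8 has covered 19% of the way to its product bond order, and O2-H8 has covered 15% of the way to its product bond order. On average the four forming and breaking bonds stand at 37% of their change in bond order. The blind forecast that the transition state would be central does not hold: the saddle point is early.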